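The diene `N#C/[CH:9]=[CH:2]\[CH:3]=[CH2:6]` and the alkene `N#C/[CH:7]=[CH:4]/Cl` can join in four ways, and the same two molecules stand at the start of each. In every case two new carbon-carbon bonds close a six-membered carbocycle, C3-C2 rises to a double bond, and C6-C3, C2-C9 and C7-C4 each drop to a single bond. The fork lies in two choices. One is which end of the alkene meets which end of the diene. On the two ortho paths the methylene carbon C6 bonds to C4, the carbon that bears chlorine, and C9, which bears the diene's cyano group, bonds to C7, the carbon with the alkene's cyano group. On the two meta paths the pairing is crossed: C6-C7 forms and C9-C4 forms. The other choice is the endo or exo approach, which gives each pairing two products that differ in configuration. The exo ortho product is `N#C[C@H]1[C@@H](C#N)C=CC[C@@H]1Cl`, the endo meta product `N#C[C@H]1C=CC[C@H](C#N)[C@H]1Cl`, the endo ortho product `N#C[C@H]1[C@H](C#N)C=CC[C@@H]1Cl` and the exo meta product `N#C[C@@H]1CC=C[C@H](C#N)[C@H]1Cl`.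

Three questions are open. How evenly do the two new bonds develop at each saddle point? How high is each barrier from the common starting point? How wide is the spread across the four?

At each transition state the reacting atoms form a ring of six. As for how progress is counted, bond orders are Wiberg bond orders in the IAO basis, at B3LYP-D3(BJ)/def2-SVP. On the exo ortho path, C9-C7 at the transition state of the exo ortho path, 2.54 Å, is longer than C6-C4, 2.06 Å. In terms of bond order, C6-C4 has made 47% of its change in bond order at the transition state of the exo ortho path, while C9-C7 has made 27% of its change in bond order; accordingly, at the transition state of the exo ortho path, C9-C7 is less advanced than C6-C4. The endo meta saddle point shows 2.16 Å for C6-C7 and 2.38 Å for C9-C4 at the transition state of the endo meta path, and there C6-C7 has made 41% of its change in bond order and C9-C4 has made 33% of its change in bond order. For the endo ortho approach, C9-C7 at the transition state of the endo ortho path, 2.39 Å, is longer than C6-C4, 2.11 Å; here C6-C4 has made 45% of its change in bond order at the transition state of the endo ortho path and C9-C7 has made 30% of its change in bond order. The exo meta geometry is a different case: C6-C7 at the transition state of the exo meta path, 2.25 Å, and C9-C4, 2.25 Å, are about the same, and C6-C7 and C9-C4 are about equally far along at the transition state of the exo meta path. On the position of the saddle points along the reaction, the transition state is early in all four paths.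

The energies need a convention: the level is ωB97M-V/def2-TZVP//B3LYP-D3(BJ)/def2-SVP in the gas phase and the energies are given in electronic energy, unless something else is named; a barrier is counted from the separated molecules. The exo ortho approach has a barrier on the exo ortho path of 27.7 kcal/mol in electronic energy above the separated molecules at ωB97M-V/def2-TZVP//B3LYP-D3(BJ)/def2-SVP in the gas phase. The endo meta approach comes to a barrier on the endo meta path of 26.3 kcal/mol in electronic energy above the separated molecules at ωB97M-V/def2-TZVP//B3LYP-D3(BJ)/def2-SVP in the gas phase. For the endo ortho approach the computed value is a barrier on the endo ortho path of 24.8 kcal/mol in electronic energy above the separated molecules at ωB97M-V/def2-TZVP//B3LYP-D3(BJ)/def2-SVP in the gas phase. The exo meta approach shows a barrier on the exo meta path of 25.3 kcal/mol in electronic energy above the separated molecules at ωB97M-V/def2-TZVP//B3LYP-D3(BJ)/def2-SVP in the gas phase. Across the four, the calculation finds a range of 2.9 kcal/mol between the lowest and the highest value of the barrier in electronic energy above the separated molecules at ωB97M-V/def2-TZVP//B3LYP-D3(BJ)/def2-SVP in the gas phase in the series, and the highest barrier in electronic energy above the separated molecules at ωB97M-V/def2-TZVP//B3LYP-D3(BJ)/def2-SVP in the gas phase in the series is 27.7 kcal/mol, on the exo ortho path.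

What does each of the two choices do to the barrier when the other is kept fixed? With the endo approach kept and the pairing changed, going from the endo meta path to the endo ortho path lowers the barrier in electronic energy above the separated molecules at ωB97M-V/def2-TZVP//B3LYP-D3(BJ)/def2-SVP in the gas phase by 1.5 kcal/mol, from 26.3 kcal/mol to 24.8 kcal/mol. With the ortho pairing kept and the approach changed, going from the endo ortho path to the exo ortho path raises the barrier in electronic energy above the separated molecules at ωB97M-V/def2-TZVP//B3LYP-D3(BJ)/def2-SVP in the gas phase by 2.9 kcal/mol, from 24.8 kcal/mol to 27.7 kcal/mol. Within the exo pair, the barrier in electronic energy above the separated molecules at ωB97M-V/def2-TZVP//B3LYP-D3(BJ)/def2-SVP in the gas phase on the exo meta path, 25.3 kcal/mol, is lower than that on the exo ortho path, 27.7 kcal/mol.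

The product side can be put beside this. The exo ortho adduct forms with a reaction energy of -42.6 kcal/mol in electronic energy between the separate, relaxed molecules of the two sides at ωB97M-V/def2-TZVP//B3LYP-D3(BJ)/def2-SVP in the gas phase on the exo ortho path, and the endo ortho adduct with a reaction energy of -41.5 kcal/mol in electronic energy between the separate, relaxed molecules of the two sides at ωB97M-V/def2-TZVP//B3LYP-D3(BJ)/def2-SVP in the gas phase on the endo ortho path.

One comparison remains, between two paths that differ in both choices. Here the barrier in electronic energy above the separated molecules at ωB97M-V/def2-TZVP//B3LYP-D3(BJ)/def2-SVP in the gas phase of the exo meta path and that of the endo ortho path lie 0.5 kcal/mol apart, which counts as about the same. On the verdict, the endo ortho path and the exo meta path lie too close to name a winner.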